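What sits at the reacting atoms, straight from the drawing: `CC(=O)[N-:4][N+:8](C)=[CH2:1].FC(F)(F)[C:9]#[CH:2]>>CC(=O)[N:4]1[N:8](C)[CH2:1][CH:2]=[C:9]1C(F)(F)F`. As drawn, from left to right, this step is a 1,3-dipolar cycloaddition of an azomethine imine to an alkyne. In `[CH2:1]=[N+:8](C)[N-:4]C(C)=O`, N4 carries the formal negative charge and an acetyl group, and N8 next to it carries the formal positive charge and a methyl group. N8 is double-bonded to C1, a methylene end with two hydrogens. In `[CH:2]#[C:9]C(F)(F)F`, C9 carries a trifluoromethyl group, and C2 is the alkyne's terminal carbon with one hydrogen. C1-C2 forms and N4-C9 forms: the alkyne's terminal carbon bonds to the methylene end, and its trifluoromethyl-bearing carbon bonds to the acetyl-bearing nitrogen. C1-N8 drops to a single bond, and C2-C9 drops to a double bond. `CC(=O)N1C(C(F)(F)F)=CCN1C` carries no formal charges, and in its five-membered ring the acetyl group and the trifluoromethyl group stand on neighbouring ring atoms. As its zero a barrier has the separated molecules; the geometries are those optimised in the gas phase, and a solvent model enters by single-point energies on them; the barriers told here are electronic energies, all at B3LYP-D3(BJ)/def2-SVP. For this step a barrier of 4.0 kcal/mol in the gas phase stands beside one of 5.1 kcal/mol in a conductor-like polarizable continuum model of toluene, a shift of +1.1 kcal/mol with the change of medium. With 187 steps of this class counted, this change of medium moves the barrier by +1.7 kcal/mol in the median; +1.0 kcal/mol to +3.0 kcal/mol covers eight of ten steps; this step belongs to those counted and lies within that span. If a further step of this class is in question, to get the barrier in the conductor-like model of toluene, add 1.7 kcal/mol to the one in the gas phase, the margin being 1.3 kcal/mol, the span's greatest distance from the median; that margin is on the change of medium alone; more than half of the median shift is margin here (1.3 kcal/mol of 1.7 kcal/mol): the direction carries to a further step, the size much less so. On the present step 4.0 kcal/mol plus 1.7 kcal/mol comes out at 5.7 kcal/mol; the calculation in the conductor-like model of toluene gives 5.1 kcal/mol, so that 0.6 kcal/mol lies between the two, inside the margin; had nothing been added, 1.1 kcal/mol would lie between the two.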